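Bonds to keep straight in `Clc1cccc([S@@:1]([S:7][CH3:5])=[O:2])c1>>[CH2:5]=[S:7].Clc1cccc([S:1][OH:2])c1`: H5-O2 has to form, while H5-C5 and S7-S1 have to break. On the left, S1 carries O2, the chlorinated aryl ring and S7, and S7 carries the methyl group whose carbon is C5. H5 starts on that methyl carbon and ends up on O2. With S7-S1 gone, the molecule is in two parts: `[CH2:5]=[S:7]` holds C5 and S7, and `[OH:2][S:1]c1cccc(Cl)c1` holds S1, O2 and the ring. C5-S7 rises to a double bond, and S1-O2 drops to a single bond. The step drawn here, read from left to right, is a syn elimination of a thiosulfinate over five centres, giving a thiocarbonyl compound and a sulfenic acid.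

All of that is bookkeeping from the drawing. The drawing gives me no energies, so here are the open questions. How high is the saddle point above the reactant? What does the reaction energy come to? And how far do these two numbers differ from level to level, with the structures held as they are?

The saddle point and the minima on both sides were optimised at B3LYP-D3(BJ)/def2-SVP in the gas phase, and every other level below is a single point on those geometries. The level is B3LYP-D3(BJ)/def2-SVP in the gas phase, the energies are given in electronic energy and a barrier is counted from the reactant at its lowest located minimum, unless something else is named. For this step the calculation has an 18.1 kcal/mol barrier above the reactant at its lowest located minimum, in electronic energy at B3LYP-D3(BJ)/def2-SVP in the gas phase. The balance of the whole step is a reaction energy of 20.4 kcal/mol between the separate, relaxed molecules of the two sides, in electronic energy at B3LYP-D3(BJ)/def2-SVP in the gas phase. Those two are my reference pair for the rest of these notes.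

The first single point gives a 21.8 kcal/mol barrier above the reactant at its lowest located minimum, in electronic energy at B3LYP/6-31G(d)//B3LYP-D3(BJ)/def2-SVP in the gas phase. For the two sides it gives a reaction energy of 16.8 kcal/mol between the separate, relaxed molecules of the two sides, in electronic energy at B3LYP/6-31G(d)//B3LYP-D3(BJ)/def2-SVP in the gas phase. With B3LYP-D3(BJ)/def2-SVP as the reference, B3LYP/6-31G(d)//B3LYP-D3(BJ)/def2-SVP gives a barrier, counted from the reactant at its lowest located minimum, that is 3.7 kcal/mol higher, in electronic energy in the gas phase.

The second single point differs from the optimisation level in its basis set alone, and here the climb comes out as a 26.4 kcal/mol barrier above the reactant at its lowest located minimum, in electronic energy at B3LYP-D3(BJ)/def2-TZVP//B3LYP-D3(BJ)/def2-SVP in the gas phase. The two sides stand at a reaction energy of 28.7 kcal/mol between the separate, relaxed molecules of the two sides, in electronic energy at B3LYP-D3(BJ)/def2-TZVP//B3LYP-D3(BJ)/def2-SVP in the gas phase. With B3LYP-D3(BJ)/def2-SVP as the reference, B3LYP-D3(BJ)/def2-TZVP//B3LYP-D3(BJ)/def2-SVP gives a barrier, counted from the reactant at its lowest located minimum, that is 8.3 kcal/mol higher, in electronic energy in the gas phase.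

The third single point keeps that basis set and has a 27.7 kcal/mol barrier above the reactant at its lowest located minimum, in electronic energy at M06-2X/def2-TZVP//B3LYP-D3(BJ)/def2-SVP in the gas phase. For the two sides there is a reaction energy of 24.3 kcal/mol between the separate, relaxed molecules of the two sides, in electronic energy at M06-2X/def2-TZVP//B3LYP-D3(BJ)/def2-SVP in the gas phase. With B3LYP-D3(BJ)/def2-SVP as the reference, M06-2X/def2-TZVP//B3LYP-D3(BJ)/def2-SVP gives a barrier, counted from the reactant at its lowest located minimum, that is 9.6 kcal/mol higher, in electronic energy in the gas phase.

The remaining single point, on the same basis set, has a 30.4 kcal/mol barrier above the reactant at its lowest located minimum, in electronic energy at ωB97X-D/def2-TZVP//B3LYP-D3(BJ)/def2-SVP in the gas phase. Its balance for the step is a reaction energy of 26.8 kcal/mol between the separate, relaxed molecules of the two sides, in electronic energy at ωB97X-D/def2-TZVP//B3LYP-D3(BJ)/def2-SVP in the gas phase. With B3LYP-D3(BJ)/def2-SVP as the reference, ωB97X-D/def2-TZVP//B3LYP-D3(BJ)/def2-SVP gives a barrier, counted from the reactant at its lowest located minimum, that is 12.3 kcal/mol higher, in electronic energy in the gas phase.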